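Start with what you can read off the drawing: `[CH2:3]=[N+:6]=[N-:9].CC(C)O[C:5]1=[CH:2]CCC1>>CC(C)O[C@@:5]12CCC[C@@H:2]1[N:9]=[N:6][CH2:3]2`. What sits on the reacting atoms? C5 carries the isopropoxy group through its oxygen, and its partner in the double bond, C2, carries one hydrogen. Both atoms belong to a five-membered carbon ring. In the other molecule, C3 is a methylene end with two hydrogens. Its neighbour N6 is the central nitrogen, with the formal plus charge, and N9 is the terminal nitrogen, with the formal minus charge.

What must change? C3-C5 forms and N9-C2 forms, so a new five-membered ring closes through C3, C5, C2, N9 and N6. C3-N6 drops to a single bond. C5-C2 drops to a single bond as well.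

The step drawn here, read from left to right, is a 1,3-dipolar cycloaddition of a diazo compound to an alkene.

At the saddle point, the reacting atoms form a ring of five atoms. That saddle point and the minima on both sides were optimised at B3LYP-D3(BJ)/def2-SVP, and every other level here is a single point on those structures. So you have two questions. How high is the barrier at the level of the geometry? And how far do the numbers differ at the other levels?

Take the first question. Keep this convention in mind: unless something else is named, an energy here is an electronic energy at B3LYP-D3(BJ)/def2-SVP in the gas phase and a barrier is counted from the separated molecules. For this step, the calculation has a barrier of 17.9 kcal/mol in electronic energy above the separated molecules at B3LYP-D3(BJ)/def2-SVP in the gas phase. And the two sides of the reaction? Here you find a reaction energy that comes to -29.0 kcal/mol in electronic energy between the separate, relaxed molecules of the two sides at B3LYP-D3(BJ)/def2-SVP in the gas phase.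

Now keep the structures and turn to the second question. Next comes B3LYP/6-31G(d). What does it give for the step? You get a barrier of 24.8 kcal/mol in electronic energy above the separated molecules at B3LYP/6-31G(d)//B3LYP-D3(BJ)/def2-SVP in the gas phase. For the two sides, the same single point yields a reaction energy that comes to -25.3 kcal/mol in electronic energy between the separate, relaxed molecules of the two sides at B3LYP/6-31G(d)//B3LYP-D3(BJ)/def2-SVP in the gas phase. How large is the shift? In electronic energy in the gas phase, the change from B3LYP-D3(BJ)/def2-SVP to B3LYP/6-31G(d)//B3LYP-D3(BJ)/def2-SVP raises the barrier, counted from the separated molecules, by 6.9 kcal/mol.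

On the same structures, the step comes out with a barrier of 21.0 kcal/mol in electronic energy above the separated molecules at ωB97X-D/def2-SVP//B3LYP-D3(BJ)/def2-SVP in the gas phase. The two sides stand at a reaction energy that comes to -36.1 kcal/mol in electronic energy between the separate, relaxed molecules of the two sides at ωB97X-D/def2-SVP//B3LYP-D3(BJ)/def2-SVP in the gas phase. And the shift this time? In electronic energy in the gas phase, the change from B3LYP-D3(BJ)/def2-SVP to ωB97X-D/def2-SVP//B3LYP-D3(BJ)/def2-SVP raises the barrier, counted from the separated molecules, by 3.1 kcal/mol.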